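The bonds to make and break can be read from the drawn reaction, `F[C:2]F.COC(=O)[C:6]1=[CH:3]CCC1=O>>COC(=O)[C@@:6]12C(=O)CC[C@@H:3]1[C:2]2(F)F`. C2-C6 forms and C2-C3 forms, and C6-C3 drops to a single bond. No bond is drawn as breaking. C2 carries two fluorines, C6 carries the ester group, and C3 carries one hydrogen. The alkene partner is a five-membered ring with a ketone in it, and the product, `COC(=O)[C@@]12C(=O)CC[C@@H]1C2(F)F`, has a three-membered ring fused to that five-membered ring. As drawn, from left to right, this step is an addition of a singlet carbene to an alkene (cyclopropanation).

How high is the barrier to this step? And which of the several numbers for one saddle point deserves that name? A chemist planning a reaction needs to know what each one counts.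

Start with the convention: the level is ωB97M-V/def2-TZVP//B3LYP-D3(BJ)/def2-SVP in the gas phase, the energies are given in electronic energy and a barrier is counted from the separated molecules, unless something else is named. On that footing the calculation gives a barrier of 7.6 kcal/mol above the separated molecules, in electronic energy at ωB97M-V/def2-TZVP//B3LYP-D3(BJ)/def2-SVP in the gas phase.

Now go through the kinds of energy one at a time. Zero-point energy comes in with a barrier of 9.0 kcal/mol above the separated molecules, in electronic energy with zero-point energy at ωB97M-V/def2-TZVP//B3LYP-D3(BJ)/def2-SVP in the gas phase. The next kind brings a barrier of 8.5 kcal/mol above the separated molecules, in enthalpy at ωB97M-V/def2-TZVP//B3LYP-D3(BJ)/def2-SVP in the gas phase. Free energy comes next, and the saddle point carries a barrier of 20.9 kcal/mol above the separated molecules, in free energy (harmonic, 1 atm) at ωB97M-V/def2-TZVP//B3LYP-D3(BJ)/def2-SVP in the gas phase. Put as a shift, the barrier, counted from the separated molecules, rises by 13.3 kcal/mol when free energy (harmonic, 1 atm) takes the place of electronic energy at B3LYP-D3(BJ)/def2-SVP in the gas phase. A different treatment of the low modes gives a barrier of 21.3 kcal/mol above the separated molecules, in free energy (low modes after Grimme, 1 atm) at ωB97M-V/def2-TZVP//B3LYP-D3(BJ)/def2-SVP in the gas phase.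

The standard state of a free energy for dissolved molecules is the fixed reference concentration at which each species is counted. With that reference, the harmonic treatment gives a barrier of 19.0 kcal/mol above the separated molecules, in free energy (harmonic, 1 M) at ωB97M-V/def2-TZVP//B3LYP-D3(BJ)/def2-SVP in the gas phase. The low-mode treatment gives a barrier of 19.4 kcal/mol above the separated molecules, in free energy (low modes after Grimme, 1 M) at ωB97M-V/def2-TZVP//B3LYP-D3(BJ)/def2-SVP in the gas phase.

So far every figure has started from the separated molecules. The two partners also form a complex, and the count can begin there. That starting point gives a barrier of 10.3 kcal/mol above the complex of the two partners, in electronic energy at ωB97M-V/def2-TZVP//B3LYP-D3(BJ)/def2-SVP in the gas phase. In free energy, the same start gives a barrier of 13.0 kcal/mol above the complex of the two partners, in free energy (low modes after Grimme, 1 M) at ωB97M-V/def2-TZVP//B3LYP-D3(BJ)/def2-SVP in the gas phase.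

How far apart do the two zeros lie? Counted from the complex of the two partners the barrier in electronic energy at B3LYP-D3(BJ)/def2-SVP in the gas phase is 4.7 kcal/mol higher than counted from the separated molecules. One caution: in a basis of this size each partner borrows the other's basis functions once the two are close, which lowers the complex and the transition state by a few kcal/mol against the separated molecules (basis-set superposition).

Where does the step lead? The step has a reaction energy of -41.9 kcal/mol between the minima at the two ends of the path, in electronic energy at ωB97M-V/def2-TZVP//B3LYP-D3(BJ)/def2-SVP in the gas phase. The path shows a reaction energy of -45.1 kcal/mol between the minima at the two ends of the path, in electronic energy at B3LYP-D3(BJ)/def2-SVP in the gas phase.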